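In `O=C(C(F)(F)F)[c:7]1nc[cH:8][n:3][n:4]1.CCOC(=O)C[C:2]#[CH:1]>>CCOC(=O)C[c:2]1[cH:8]cn[c:7](C(=O)C(F)(F)F)[cH:1]1.[N:3]#[N:4]`, the bonds C7-C1 and C8-C2 have to form, and C7-N4 and N3-C8 have to break. As drawn, from left to right, this step is a Diels-Alder reaction of a triazine or pyridazine with an alkyne in which dinitrogen leaves in the same kinetic step. From the saddle point the path followed at this level leads down to the aromatic ring and dinitrogen and passes the bicyclic adduct's geometry without stopping at a minimum. Partner A is `O=C([c:7]1nc[cH:8][n:3][n:4]1)C(F)(F)F`, which bears N3, N4, C7 and C8, and partner B is `[CH:1]#[C:2]CC(=O)OCC`, which bears C1 and C2.

The drawn structures show what sits at each reacting atom. In the six-membered ring of partner A, C7 carries the carbonyl of the trifluoroacetyl group and C8 carries a hydrogen, while N3 and N4 are bonded to each other and leave as dinitrogen. In partner B, C1 is the terminal alkyne carbon with its hydrogen, and C2 carries the methylene group that leads to the ethyl ester. The ring carbon bearing the ketone is thus joined to the terminal end of the alkyne, and the ring carbon bearing hydrogen to its substituted end. Do the two new bonds form at one pace? How far have the ring bonds stretched by the time the new ones take shape? Which partner gives electrons, and how high is the climb?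

Partner A's ring starts with a C7-N4 distance of 1.33 Å at the reactant end of the path and an N3-C8 distance of 1.33 Å. The saddle point of the step has lengths of 2.14 Å for C7-C1 and 2.20 Å for C8-C2 and 1.40 Å for C7-N4 and 1.38 Å for N3-C8 at the transition state. The bond orders are of Wiberg's kind, in the IAO basis and the charges are IAO charges, at B3LYP-D3(BJ)/def2-SVP. How far has each bond come? C7-C1 has covered 26% of the way to its product bond order at the transition state, and C8-C2 has covered 24% of the way to its product bond order. For the ring bonds, C7-N4 has covered 18% of the way to its product bond order, and N3-C8 has covered 16% of the way to its product bond order. On average the four forming and breaking bonds stand at 21% of their change in bond order, and this is an early transition state.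

And the timing of the two new bonds? Along the path C7-C1 and C8-C2 change together. The ring bonds enter the account next: along the path C7-C1 changes before C7-N4, and along the path C7-C1 changes before N3-C8. The path runs in two stages through a single transition state, with no minimum between them. The saddle point has a single imaginary frequency of 486i cm-1. Which bonds carry that motion? C7-C1 makes up 47% of the stretching of the four forming and breaking bonds in the imaginary mode, and C8-C2 makes up 49% of the stretching of the four forming and breaking bonds in the imaginary mode.

How high is the climb to this structure? The level is B3LYP-D3(BJ)/def2-TZVP//B3LYP-D3(BJ)/def2-SVP in the gas phase, the energies are given in free energy (low modes after Grimme, 1 M) and a barrier is counted from the separated molecules, unless something else is named. The calculation gives a barrier of 32.1 kcal/mol at B3LYP-D3(BJ)/def2-TZVP//B3LYP-D3(BJ)/def2-SVP in the gas phase, in free energy (low modes after Grimme, 1 M), above the separated molecules. What does it cost, in electronic energy, to bend each partner into shape? The electronic distortion energy of partner B at B3LYP-D3(BJ)/def2-SVP in the gas phase, 14.0 kcal/mol, is smaller than that of partner A, 22.7 kcal/mol. Against that cost stands an electronic interaction energy of -23.0 kcal/mol between the two distorted partners at the transition state at B3LYP-D3(BJ)/def2-SVP in the gas phase.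

Which partner gives electrons? Partner B has given up 0.10 e of charge at the transition state, and partner A has taken up 0.10 e of charge at the transition state. Among the frontier orbitals, the gap from the HOMO of partner B to the LUMO of partner A at B3LYP-D3(BJ)/def2-SVP, 4.0 eV, is smaller than the gap from the HOMO of partner A to the LUMO of partner B at B3LYP-D3(BJ)/def2-SVP, 7.2 eV. Where does the step end? It closes with a -102.2 kcal/mol reaction energy at B3LYP-D3(BJ)/def2-TZVP//B3LYP-D3(BJ)/def2-SVP in the gas phase, in free energy (low modes after Grimme, 1 M), between the separate, relaxed molecules of the two sides.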